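`FC(F)(F)[C:8]1=[CH:9][C@@H:3](C2CC2)[O:7]1>>FC(F)(F)[C:8](/[CH:9]=[CH:3]/C1CC1)=[O:7]`

`C[Si](C)(C)[C@H:3]1[CH:9]=[C:8](C(F)(F)F)[O:7]1>>C[Si](C)(C)/[CH:3]=[CH:9]/[C:8](C(F)(F)F)=[O:7]`

Read from left to right, both reactions drawn here are of one class: each is a four-electron ring opening of a 2H-oxete.

Both reactions share one four-membered ring, made of O7, C3, C9 and C8, with a double bond between C8 and C9 and a trifluoromethyl group on C8. O7 closes the ring through its bonds to C8 and C3, and C3 is the one saturated ring carbon, carrying a hydrogen and one other group. In both, O7-C3 breaks and no bond forms between atoms that were apart, so the ring opens to a chain of O7, C8, C9 and C3. O7-C8 rises to a double bond, C9-C3 rises to a double bond, and C8-C9 drops to a single bond. The one group that is changed is the group on C3. In the cyclopropyl member it is a three-membered carbon ring, joined through one of its carbons; in the trimethylsilyl member it is a silicon atom carrying three methyl groups, joined to C3 through silicon. This group sits directly on a reacting atom, the ring carbon that loses its bond to O7. The products are enones: C8 becomes a ketone carbon bearing the trifluoromethyl group, and the trans double bond between C9 and C3 carries the cyclopropyl group in the cyclopropyl member and the trimethylsilyl group in the trimethylsilyl member.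

The kind of energy and the level stay the same throughout: electronic energy, at B3LYP-D3(BJ)/def2-SVP; the geometries come from the gas phase for both media; both members' barriers are counted from the reactant at its lowest located minimum; gaps of 1.0 kcal/mol or less are left uncalled. In the gas phase the calculation gives 17.5 kcal/mol for the cyclopropyl member and 25.5 kcal/mol for the trimethylsilyl member; between the two lies a gap of 8.0 kcal/mol, the cyclopropyl member being the lower. For the cyclopropyl member the barrier in a conductor-like polarizable continuum model of toluene is 16.0 kcal/mol, for the trimethylsilyl member it is 24.7 kcal/mol: the cyclopropyl member has the lower barrier, by 8.7 kcal/mol. Going from the gas phase to the conductor-like model of toluene, the barrier of the cyclopropyl member moves by -1.5 kcal/mol, that of the trimethylsilyl member by -0.8 kcal/mol; the gap, the trimethylsilyl member's barrier less the cyclopropyl member's, goes from +8.0 kcal/mol to +8.7 kcal/mol: a move of 0.7 kcal/mol. Over 368 counted pairs, made of 264 reactions of this class, the median size of a barrier's move is 1.0 kcal/mol, that of a gap's move 0.2 kcal/mol; 0.5 kcal/mol or less is the move of eight gaps in ten; counted over the 296 pairs whose gap is called in the gas phase: the same order in the conductor-like model of toluene in 289, the other order in none, too close to call in 7; the count takes in this pair too. Should a further pair of this class come up, the gap in the conductor-like model of toluene is usually found within 0.5 kcal/mol of the gap in the gas phase; against a gap's 0.2 kcal/mol, a barrier's own median move is 1.0 kcal/mol: twice as much or more; these numbers are on the change of medium alone, not on how true the continuum model is. Worked on this pair: a move of 0.7 kcal/mol, beyond the allowance of 0.5 kcal/mol; the order of the two holds, with the cyclopropyl member the lower in the gas phase as in the conductor-like model of toluene.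

How often such an estimate holds was counted on some computed cases of the class; for further cases it may hold less often.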